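In `C[C:3]#[C:7]C.FC(F)O[BH:2]OC(F)F>>C/[C:3](=[CH:7]\C)[B:2](OC(F)F)OC(F)F`, a methyl group sits on each of the alkyne carbons C3 and C7, and two difluoromethoxy groups sit on the boron B2, next to the hydrogen H2 that it carries. The step drawn here, read from left to right, is a hydroboration of an alkyne by a free monomeric borane, boron and hydrogen adding to one side over four centres.

The left side holds two separate molecules. The first, `C[C:3]#[C:7]C`, is a symmetrical alkyne, a straight chain of four carbons with the triple bond C3-C7 at its centre. The second, `FC(F)O[BH:2]OC(F)F`, is the borane, with its one boron-hydrogen bond, B2-H2. The right side holds a single molecule, the alkenylborane `C/[CH:7]=[C:3](\C)[B:2](OC(F)F)OC(F)F`. Two bonds are new on this side: C3-B2 forms between the boron and one alkyne carbon, and C7-H2 forms between the hydrogen and the other. One bond is gone: B2-H2 breaks. C3-C7, drawn triple on the left, is drawn double on the right. Exchanging the labels C3 and C7 on the alkyne leaves the same molecule, so boron on C3 and hydrogen on C7 describes the one possible constitution of the adduct. As the product is drawn, the two methyl groups stand on the same side of C3-C7, and B2 and H2 share the opposite side.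

The class is one in which two molecules become one; both reaction energies are differences between the separate, relaxed molecules of the two sides, product side less reactant side; the geometries, the harmonic frequencies and the energies all come from one level, B3LYP-D3(BJ)/def2-SVP in the gas phase. This step's reaction energy is -46.3 kcal/mol in electronic energy and -42.8 kcal/mol with zero-point energy: a correction of +3.5 kcal/mol. The correction is a change in zero-point energy, the energy that every vibration keeps even at absolute zero: two molecules end as one, so free motion has turned into further vibrations, and the product side holds more zero-point energy. Leaving the class aside and counting all 22,029 computed steps in which two molecules become one, none larger than 28 non-hydrogen atoms, the corrections centre on a median of +4.5 kcal/mol, with four in five between +3.4 kcal/mol and +5.6 kcal/mol; for a similar step of a class not counted here: add 4.5 kcal/mol to its electronic reaction energy; margin 1.1 kcal/mol. That count is mostly of cycloadditions, though, and a whole class of any kind can lie outside its margin. Within the class, over 104 counted steps, the correction has its median at +4.4 kcal/mol; +3.8 kcal/mol to +4.6 kcal/mol holds four of five; this step lies under that range. The class's rule gives a further step's reaction energy with zero-point energy as its electronic reaction energy plus 4.4 kcal/mol, give or take 0.6 kcal/mol (how far that range reaches from its median); such a margin covers the correction alone and says nothing of how accurate either reaction energy is. For this step the count of molecules alone leads to -41.8 kcal/mol, the calculation to -42.8 kcal/mol: a gap of 1.0 kcal/mol, inside the count's margin of 1.1 kcal/mol. Worked with the class's median, -46.3 kcal/mol plus 4.4 kcal/mol comes to -41.9 kcal/mol, 0.9 kcal/mol from the computed -42.8 kcal/mol, outside the class's margin of 0.6 kcal/mol; of the two the class's rule lands nearer.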